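`C[C:4]1=[C:3](c2cccc(C#N)c2)[CH2:5]S[CH2:8]1>>C[c:4]1[c:3](-c2cccc(C#N)c2)[cH:5]s[cH:8]1.[H][H]`

`C[C:4]1=[C:3](C2CCCC2)[CH2:5]S[CH2:8]1>>C[c:4]1[c:3](C2CCCC2)[cH:5]s[cH:8]1.[H][H]`

The two reactions drawn here belong to one class: read from left to right, each is a loss of dihydrogen from a five-membered ring (a 1,4-elimination across the ring).

The single change between the two structures is the group on C3: a benzene ring carrying a cyano group at its meta position in the 3-cyanophenyl member, a saturated ring of five carbons in the cyclopentyl member. The rest of the drawing is shared. Each reactant is a dihydrothiophene, a five-membered ring of four carbons and one sulfur. Going round it: sulfur, C5, C3, C4, C8, and back to sulfur. C3-C4 is the ring's double bond, and C4 carries a methyl group. C5 and C8 are methylene carbons, both bonded to the sulfur. In both members H5-H8 forms, while H5-C5 and C8-H8 break. In the ring, C5-C3 and C4-C8 each rise to a double bond, and C3-C4 drops to a single bond. The bond from C3 to the changed group is neither made nor broken. C3 is bonded to C5, so the group sits next to an atom that parts with a hydrogen. The products are dihydrogen and a thiophene with the methyl group on C4 and the member's own group on C3.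

A gap is called only where it is larger than 1.0 kcal/mol; the geometries come from B3LYP-D3(BJ)/def2-SVP for both levels; the barriers are given in electronic energy, in the gas phase; the two barriers have the same kind of zero: the reactant at its lowest located minimum.

For the 3-cyanophenyl member the barrier at M06-2X/def2-TZVP is 63.7 kcal/mol, for the cyclopentyl member it is 64.8 kcal/mol; between the two lies a gap of 1.1 kcal/mol, the 3-cyanophenyl member being the lower.

The barriers at ωB97M-V/def2-TZVP are 62.8 kcal/mol for the 3-cyanophenyl member and 63.6 kcal/mol for the cyclopentyl member: the two lie 0.8 kcal/mol apart, too close to call.

With the change of level the 3-cyanophenyl member's barrier moves by -0.9 kcal/mol and the cyclopentyl member's by -1.2 kcal/mol; the gap, the cyclopentyl member's barrier less the 3-cyanophenyl member's, goes from +1.1 kcal/mol to +0.8 kcal/mol: a move of 0.3 kcal/mol.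

For the 245 pairs counted in this class, which 213 reactions make up, the sizes of the moves have these medians: 1.1 kcal/mol for a barrier, 0.1 kcal/mol for a gap; for eight of ten gaps the move is 0.2 kcal/mol or less; 90 of the pairs have a gap that is called at M06-2X/def2-TZVP: at ωB97M-V/def2-TZVP the order is kept in 78 of these, turned round in none and too close to call in 12; the count takes in this pair too.

Where a further pair of the class comes in, what the gap is at M06-2X/def2-TZVP serves as the estimate at ωB97M-V/def2-TZVP, and eight of ten stay within 0.2 kcal/mol of that; a barrier by itself moves by 1.1 kcal/mol in the median, at least twice as far as a gap (0.1 kcal/mol); what is counted is what the change of level does to a pair's gap, not the error of either level.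

Worked on this pair: a move of 0.3 kcal/mol, beyond the allowance of 0.2 kcal/mol; and the order that is called at M06-2X/def2-TZVP cannot be called at ωB97M-V/def2-TZVP.

How often such an estimate holds was counted on some computed cases of the class; for further cases it may hold less often.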